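Bonds to account for in `CC(C)C[C@:9]1(C(F)(F)F)[CH2:6][C:4](=O)[O:1]1>>CC(C)C[C:9](C(F)(F)F)=[CH2:6].O=[C:4]=[O:1]`: C6-C4 and C9-O1 have to break. As drawn, from left to right, this step is a loss of carbon dioxide from a beta-lactone ([2+2] cycloreversion to an alkene). Left side, one molecule: `CC(C)C[C@:9]1(C(F)(F)F)[CH2:6][C:4](=O)[O:1]1`, a lactone built on a four-membered ring with a single ring oxygen. Connections by label: O1 sits on C4 and C9, and C6 links C4 to C9. C4 is the carbonyl carbon, with the exocyclic oxygen double-bonded to it. C6 is a ring methylene carrying two hydrogens. C9 is a stereocentre, carrying a trifluoromethyl group and an isobutyl group besides its two ring bonds. Right side, two separate molecules: the alkene `[CH2:6]=[C:9](CC(C)C)C(F)(F)F` and carbon dioxide `O=[C:4]=[O:1]`. Each product takes two of the ring atoms: C6 and C9 end up in the alkene, with C6 as its methylene end, and C4 and O1 end up in carbon dioxide, where the old carbonyl oxygen is the second oxygen on C4. No new connection appears between atoms that were apart in the reactant. What is new on the product side is bond order: C6-C9 rises to a double bond, and O1-C4 rises to a double bond. C9 is a stereocentre on the left side only. Both levels are run on one set of geometries, from B3LYP-D3(BJ)/def2-SVP; electronic energies in the gas phase are used throughout; a reaction energy is the difference between the separate, relaxed molecules of the two sides. From M06-2X/def2-TZVP to ωB97M-V/def2-TZVP this step's reaction energy goes from -10.2 kcal/mol to -8.8 kcal/mol, a shift of +1.4 kcal/mol. Within the class, over 172 counted steps, the shift has its median at +1.9 kcal/mol; +1.2 kcal/mol to +2.3 kcal/mol holds eight of ten; this step, one of those counted, lies inside that span. Given a further step of the class, the reaction energy at ωB97M-V/def2-TZVP is estimated as the one at M06-2X/def2-TZVP plus 1.9 kcal/mol, give or take 0.7 kcal/mol (how far that span reaches from its median); it is the shift's spread that the margin measures: how near either level comes to the true value is another matter. Worked on this step, -10.2 kcal/mol plus 1.9 kcal/mol makes -8.3 kcal/mol, where ωB97M-V/def2-TZVP gives -8.8 kcal/mol, a gap of 0.5 kcal/mol, inside the margin.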